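`CO[C@H:5]1[C:4](=O)[CH:9]=[C:2]1C(C)=O>>CO/[CH:5]=[C:2](/C(C)=O)[CH:9]=[C:4]=O`

`CO[C@@H:5]1[C:4](=O)[CH:9]=[C:2]1O[Si](C)(C)C>>CO/[CH:5]=[C:2](/O[Si](C)(C)C)[CH:9]=[C:4]=O`

The two reactions shown share their class: either one, taken from left to right as drawn, is an electrocyclic ring opening of a cyclobutenone to a vinylketene.

The single change between the two structures is the group on C2: an acetyl group, bonded through its carbonyl carbon, in the acetyl member, and a trimethylsiloxy group, bonded through its oxygen, in the trimethylsiloxy member. On the left-hand side of each reaction stands a four-membered ring of C2, C9, C4 and C5: C4 bears the ring carbonyl oxygen, C5 bears a methoxy group and a hydrogen, C9 bears a hydrogen, and C9 and C2 share the ring double bond. On the right-hand side stands an open chain in the sequence C5, C2, C9, C4, with the methoxy group on C5 at one end and the ketene unit of C4 and its oxygen at the other. In both reactions C4-C5 breaks, and the ring is gone with it. C4-C9 rises to a double bond, C2-C5 rises to a double bond, and C9-C2 drops to a single bond. The varied group sits on C2 on both sides, directly on an atom whose bonds change: C2 is an end of C2-C5 and of C9-C2.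

For both members the reaction energy is taken between the reactant and the product, each at its lowest located minimum, right-hand side less left-hand side; which member has the lower, that is the more negative, reaction energy is said only for differences above 1.0 kcal/mol; structures are not part of the comparison: reactants and products are those of B3LYP-D3(BJ)/def2-SVP, and so are the harmonic frequencies; neither the level nor the medium changes: each number is a reaction energy at B3LYP-D3(BJ)/def2-SVP in the gas phase; free energy is meant at 298.15 K, with each molecule as an ideal gas at 1 atm.

The reaction energies in electronic energy are -15.2 kcal/mol (the acetyl member) and 3.7 kcal/mol (the trimethylsiloxy member): the acetyl member is lower in reaction energy by 18.9 kcal/mol.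

The acetyl member's reaction energy in free energy amounts to -16.5 kcal/mol, the trimethylsiloxy member's to 0.6 kcal/mol; the acetyl member's reaction energy is the lower of the two, by 17.1 kcal/mol.

Run the trimethylsiloxy member's reaction forwards and the acetyl member's backwards, on paper: the energy of that exchange is the trimethylsiloxy member's reaction energy less the acetyl member's.

The acetyl member's reaction energy shifts by -1.3 kcal/mol between electronic energy and free energy; the trimethylsiloxy member's shifts by -3.1 kcal/mol; the difference reads +18.9 kcal/mol in electronic energy and +17.1 kcal/mol in free energy and so changes by 1.8 kcal/mol.

For 275 pairs from 256 reactions of the class, by size, reaction energies shift by 2.0 kcal/mol in the median and differences change by 0.5 kcal/mol; eight in ten differences change by no more than 1.0 kcal/mol; for the 198 pairs that can be ranked in electronic energy, the ranking in free energy is the same in 188, reversed in none and too close to call in 10; that count includes this pair.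

If the pair is a new one of this class, take the difference in free energy to be its value in electronic energy: within 1.0 kcal/mol of that value eight times out of ten; the lower member stays the lower in 188 of 198 pairs that can be ranked; one reaction energy alone shifts by 2.0 kcal/mol in the median, at least double the 0.5 kcal/mol of a difference; whether the harmonic treatment is right in itself, these counts do not say.

Carried over unchanged, this pair's difference would be off by 1.8 kcal/mol, outside the 1.0 kcal/mol allowed; in electronic energy as in free energy, the lower reaction energy belongs to the acetyl member.

How often such an estimate holds was counted on some computed cases of the class; for further cases it may hold less often.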